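`CC(=O)[CH:4]=[N+:1]=[N-:3].C[CH:6]=[S:8]`

Five atoms, C4, N1, N3, C6 and S8, make up the ring in which the bonds change, and the reaction as drawn is `CC(=O)[CH:4]=[N+:1]=[N-:3].C[CH:6]=[S:8]>>CC(=O)[C@H:4]1[N:1]=[N:3][C@@H:6](C)[S:8]1`. The step drawn here, read from left to right, is a 1,3-dipolar cycloaddition of a diazo compound to a thiocarbonyl group. Partner A is `CC(=O)[CH:4]=[N+:1]=[N-:3]`, which bears N1, N3 and C4, and partner B is `C[CH:6]=[S:8]`, which bears C6 and S8.

The drawing settles the bookkeeping. Two bonds have to form, C4-S8 and N3-C6. C4-N1 drops to a single bond, and so does S8-C6, while the bond between N1 and N3 is drawn double on both sides. C4 bears one hydrogen and a carbonyl group that carries a methyl group; C6 bears one hydrogen and a methyl group. What stays open cannot be read from these structures. Does one new bond run ahead of the other, or do they grow in step? Does an intermediate lie on the way? Which partner gives up electrons, and what does each pay to reach the geometry of the transition state?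

Bond orders are Wiberg bond orders in the IAO basis and charges are IAO charges, at B3LYP-D3(BJ)/def2-SVP. The optimised transition state, s-cis at the carbonyl group on C4, has lengths of 2.44 Å for C4-S8 and 2.12 Å for N3-C6 at the transition state. The finished ring has C4-S8 measuring 1.84 Å at the product end of the path and N3-C6 measuring 1.47 Å. Of the two new bonds, the bond order of C4-S8 at the transition state, 0.34, and that of N3-C6, 0.38, are about the same, and N3-C6 and C4-S8 are about equally far along at the transition state. The bonds that the partners bring along carry a bond order of 1.29 for C4-N1 at the transition state, a bond order of 1.50 for S8-C6 and a bond order of 2.26 for N1-N3. Between reactant and product, the transition state is early, and on average the two forming bonds stand at 37% of their change in bond order at the transition state. As for the timing, along the path N3-C6 and C4-S8 change together, and the path runs in one stage.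

The flow of electrons comes next: partner A has given up 0.11 e of charge at the transition state, and partner B has taken up 0.11 e of charge at the transition state.

The cost of reaching this geometry is a question of energy. Energies are given in electronic energy with zero-point energy at ωB97M-V/def2-TZVP//B3LYP-D3(BJ)/def2-SVP in the gas phase, unless something else is named, and a barrier is counted from the separated molecules. For the two partners, the electronic distortion energy of partner B at B3LYP-D3(BJ)/def2-SVP in the gas phase, 5.7 kcal/mol, is smaller than that of partner A, 18.5 kcal/mol. Set against the attraction between them, the 18.5 kcal/mol of electronic energy to distort partner A, the 5.7 kcal/mol of electronic energy to distort partner B and the electronic interaction energy of -20.3 kcal/mol between them add up to the barrier of 3.9 kcal/mol in electronic energy above the separated molecules at B3LYP-D3(BJ)/def2-SVP in the gas phase.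

How high is the barrier on the home scale? The climb comes out as a 9.8 kcal/mol barrier in electronic energy with zero-point energy above the separated molecules at ωB97M-V/def2-TZVP//B3LYP-D3(BJ)/def2-SVP in the gas phase. The step ends with a reaction energy of -24.5 kcal/mol in electronic energy with zero-point energy between the separate, relaxed molecules of the two sides at ωB97M-V/def2-TZVP//B3LYP-D3(BJ)/def2-SVP in the gas phase.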